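`N1(CC[N:2](CC/N=C(\N)c2sccc2Br)CC1)C.C[CH2:4][Br:9]`

Two atoms carry this case. In the substrate, N2 is a ring nitrogen bearing three carbon groups: two ring methylene groups and a two-carbon chain. In the bromoethane, C4 is a methylene carbon bearing a methyl group and Br9. The reaction as drawn is `N1(CC[N:2](CC/N=C(\N)c2sccc2Br)CC1)C.C[CH2:4][Br:9]>>N/C(c1sccc1Br)=N\CC[N+:2]1(CCN(CC1)C)[CH2:4]C.[Br-:9]`. In the product, N2 bears four carbon groups and a formal positive charge, and bromide stands apart as an anion. N2-C4 forms and C4-Br9 breaks in the same step. What happens here is a displacement of halide from an alkyl halide by a tertiary amine. How high is the saddle point between these two sides, and which number deserves the name of the barrier?

For a first answer, barriers start from the isolated molecules, as gas-phase electronic energy, except where stated. Both energies and geometries stem from OrbMol v2, a neural network potential. On this convention this step has a barrier that comes to 17.7 kcal/mol in electronic energy above the separated molecules. The path was followed from a single initial conformer.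

What happens to that number when the bare electronic energy gives way to free energy? The treatment of low modes after Grimme gives each vibration an entropy between that of a harmonic oscillator and that of a free rotor, the softer the vibration the closer to the rotor, while zero-point energy and enthalpy stay harmonic. The barrier from the separate molecules grows by 14.7 kcal/mol when free energy (298 K and 1 atm, low modes treated after Grimme) is used instead of electronic energy. The same saddle point then carries a barrier that comes to 32.4 kcal/mol in free energy above the separate molecules.

From where is the barrier counted? Two partners offer two zeros on the reactant side: the molecules apart, or the two held as one unit. Counting from the complex of both partners instead of the separated molecules adds 8.4 kcal/mol to the electronic barrier. The saddle point then stands at a barrier that comes to 26.1 kcal/mol in electronic energy above the two partners' complex. The free-energy figure from that same zero is a barrier that comes to 27.5 kcal/mol in free energy above the two partners' complex. The potential aims to copy ωB97M-V/def2-TZVPD.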